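`[H]/N=[C:3](\[NH:1][C:7]#N)[NH:6]C`

Bonds to be made and broken here: N6-C7, N1-C7 and N6-C3, all in `[H]/N=[C:3](\[NH:1][C:7]#N)[NH:6]C>>C[NH:6][C:7]#N.N=[C:3]=[NH:1]`. The steps of one class all share one pattern of changing bonds between the same elements; in this step a carbon-nitrogen bond forms, two carbon-nitrogen bonds break and a carbon-nitrogen single bond becomes a double bond; the members are steps that start from one molecule, taken from a public data set and computed anew. In the steps of one class the same bonds change and the same ones share an atom; the members have at most 10 non-hydrogen atoms. The reactant is a guanidine with a substituent on each of two nitrogens. C3 is the central carbon: a double bond to an unlabelled imine nitrogen, single bonds to N1 and N6. N6 carries a methyl group and one hydrogen. N1 carries one hydrogen and the cyano group, whose carbon is C7, triple-bonded to its own nitrogen. One molecule goes in, two come out. N6-C7 forms and N1-C7 breaks. N6-C3 breaks as well, and N1-C3 rises to a double bond. At the saddle point the reacting atoms N1, C3, N6 and C7 form a ring of four atoms. New in the products: a methylcyanamide, where N6 now bears the cyano group beside its methyl group and hydrogen, and the parent carbodiimide, where C3 has double bonds to N1 and the imine nitrogen and N1 bears just its hydrogen. In this class one molecule passes through the saddle point; its barriers here are measured from the minimum at the reactant end of the path, at B3LYP-D3(BJ)/def2-SVP, gas phase, on that level's own geometries and harmonic frequencies. The zero-point energy is the vibrational energy left at absolute zero; the saddle point's share less the starting point's is added to the electronic barrier. -1.0 kcal/mol: that is the correction of this step, whose barrier is 56.3 kcal/mol in electronic energy and 55.3 kcal/mol with zero-point energy. Over 156 counted steps of the class: a median correction of -2.5 kcal/mol, -3.6 kcal/mol to -1.6 kcal/mol for four in five; this step's correction lies over that range. A margin of 1.1 kcal/mol around the electronic barrier less 2.5 kcal/mol took in at least four in five of these steps: keep it for a further step. Tried on this step: 56.3 kcal/mol with 2.5 kcal/mol taken off comes to 53.8 kcal/mol; the calculation gives 55.3 kcal/mol: 1.5 kcal/mol off, outside the margin.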